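In `C[C:5](C)=[S+:3][O-:2]` the carbon C5 carries two methyl groups and is double-bonded to S3, which in turn bears O2. In `C[C:6]#[C:7]c1ccccc1` the triple bond runs between C6, which carries a methyl group, and C7, which carries a phenyl ring. The second alkyne, `C[C:6]#[C:7]c1ccc(C#N)cc1`, is the same molecule with one change: a cyano group at the para position of that ring. Two bonds form, C5-C6 and O2-C7, and the product `C[C:6]1=[C:7](c2ccccc2)[O:2][S:3][C:5]1(C)C` is a five-membered ring built from C5, S3, O2, C7 and C6. The aryl group stands directly on C7, an atom that takes up a new bond, and the cyano group sits at the far end of that aryl ring, attached to no reacting atom.

The forecaster reasoned that C5 would act as the electron-rich end of a dipole and would donate into the empty orbital of the alkyne. It expected C5-C6 to run ahead of O2-C7, with partial negative charge gathering on C7 next to the ring. The forecaster argued that a para cyano group would spread that charge onto itself. It also expected the cyano group to make the alkyne a better acceptor. The forecaster concluded that the 4-cyanophenyl member should have the lower barrier. The forecaster judged that the gap should stay limited because the charge on C7 would be only partial.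

The level is ωB97M-V/def2-TZVP//B3LYP-D3(BJ)/def2-SVP in the gas phase and the energies are given in electronic energy, unless something else is named; a barrier is counted from the complex of the two partners. The blind forecast that the 4-cyanophenyl member would have the lower barrier holds: the barrier in electronic energy above the complex of the two partners at ωB97M-V/def2-TZVP//B3LYP-D3(BJ)/def2-SVP in the gas phase for the phenyl member, 32.9 kcal/mol, is higher than that for the 4-cyanophenyl member, 30.6 kcal/mol. On the size of the gap, the blind forecast of 2.0 kcal/mol for the gap by which the 4-cyanophenyl member would lie below the other, both barriers taken in electronic energy above the complex of the two partners at ωB97M-V/def2-TZVP//B3LYP-D3(BJ)/def2-SVP in the gas phase, came out 0.3 kcal/mol too small, which counts as a hit. In the calculation, the barrier in electronic energy above the complex of the two partners at ωB97M-V/def2-TZVP//B3LYP-D3(BJ)/def2-SVP in the gas phase of the 4-cyanophenyl member lies 2.3 kcal/mol below that of the phenyl member.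

By bond order is meant the Wiberg bond order in the IAO basis, by charge the IAO charge, at B3LYP-D3(BJ)/def2-SVP. The varied ring stands on C7, and the new bond at that atom is O2-C7. The other new bond, C5-C6, joins the two carbon ends that carry methyl groups. C5-C6 is further along than O2-C7 at the transition state of the phenyl member, and C5-C6 is further along than O2-C7 at the transition state of the 4-cyanophenyl member. Along the reaction path, the transition state is early in both members. Set side by side, the two members are about the same in the share of its change in bond order that C5-C6 has made, the share of its change in bond order that O2-C7 has made, the charge on C5, the charge on O2, the charge on C6 and the charge on C7, all at the transition state. At the far end of the path, the reaction energy in electronic energy between the minima at the two ends of the path at ωB97M-V/def2-TZVP//B3LYP-D3(BJ)/def2-SVP in the gas phase for the phenyl member, -38.8 kcal/mol, is higher than that for the 4-cyanophenyl member, -39.9 kcal/mol. The calculation also gives a 26.1 kcal/mol barrier in electronic energy above the complex of the two partners at B3LYP-D3(BJ)/def2-SVP in the gas phase for the phenyl member and a 24.0 kcal/mol barrier in electronic energy above the complex of the two partners at B3LYP-D3(BJ)/def2-SVP in the gas phase for the 4-cyanophenyl member.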